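I start with what is drawn. The reactant is `C/[CH:4]=[C:9](\O)[CH:7]=[C:6](N)N`, an open chain of four reacting carbons. C4 is one end and bears a methyl group and one hydrogen. C9 is next and bears the hydroxyl group. C7 bears only hydrogen. C6 is the other end and bears two amino groups.

The product is `C[CH:4]1[C:6](N)(N)[CH:7]=[C:9]1O`. I compare the two drawings. The two ends are joined, so a ring of four atoms closes. C6-C4 forms. C9-C4 drops to a single bond. C6-C7 drops to a single bond. C9-C7 rises to a double bond. In the product C6 has four single bonds and still holds both amino groups. The hydroxyl group still sits on a doubly bonded carbon.

What would one expect with no number at hand? The forecaster reasoned that this is a four-electron ring closure through one cyclic transition state. It reasoned that the path should therefore run smoothly with no intermediate. The forecaster argued that the amino lone pairs feed into the chain of the reactant and that this delocalization would be given up at the saturated C6. It thought the small ring should add a cost of its own, so the step should be uphill. The forecaster inferred that the transition state should then resemble the product. The forecaster expected a high barrier, and it thought that the substituents would do nothing to ease it.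

Now I walk the path. I fix my conventions before any number: unless something else is named, an energy here is an electronic energy at B3LYP-D3(BJ)/def2-SVP in the gas phase, and a barrier is counted from the minimum at the reactant end of the path. Also, by bond order is meant the Wiberg bond order in the IAO basis, by charge the IAO charge.

I watch the distance between the two chain ends. Where do they stand at the start of the stretch? The calculation gives this answer for the molecule: 1% into the stretch of the path in which the bonds change, the electronic energy at B3LYP-D3(BJ)/def2-SVP in the gas phase stands at 31.0 kcal/mol above the minimum at the reactant end of the path; C6-C4 is 2.57 Å long (bond order 0.10).

Next I want the top. Where is it? By the calculation, the transition state lies at 47% of the stretch of the path in which the bonds change. On that position: the blind forecast that the transition state would be late does not hold: judged by how far the bond changes have come, the transition state is central.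

How high is the top? The calculation puts it at a barrier of 43.5 kcal/mol in electronic energy above the minimum at the reactant end of the path at B3LYP-D3(BJ)/def2-SVP in the gas phase. The second level, on the same geometry, gives a barrier of 43.9 kcal/mol in electronic energy above the minimum at the reactant end of the path at ωB97M-V/def2-TZVP//B3LYP-D3(BJ)/def2-SVP in the gas phase. On the height: the blind forecast of 42.0 kcal/mol for the barrier in electronic energy above the minimum at the reactant end of the path at B3LYP-D3(BJ)/def2-SVP in the gas phase came out 1.5 kcal/mol too low, which counts as a hit.

I move on past the top and look again at the new bond. On the product side, 77% into the stretch of the path in which the bonds change, the electronic energy at B3LYP-D3(BJ)/def2-SVP in the gas phase stands at 35.7 kcal/mol above the minimum at the reactant end of the path; C6-C4 is 1.87 Å long (bond order 0.76).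

One question remains, the shape of the whole path. On that: the blind forecast that the path would run in one stage holds: the path runs in one stage.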